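`CC(=O)[C:7]#[N+:1][O-:3].CCOC(=O)[C:5]#[CH:4]`

Which bonds have to be made between C7, C5, O3 and C4, and which have to be broken? The reaction as drawn: `CC(=O)[C:7]#[N+:1][O-:3].CCOC(=O)[C:5]#[CH:4]>>CCOC(=O)[c:5]1[c:7](C(C)=O)[n:1][o:3][cH:4]1`

The step drawn here, read from left to right, is a 1,3-dipolar cycloaddition of a nitrile oxide to an alkyne.

What are the two partners? The nitrile oxide `CC(=O)[C:7]#[N+:1][O-:3]` has a triple bond between C7 and N1. N1 carries the formal positive charge, and O3, single-bonded to N1, carries the formal negative charge. C7 bears an acetyl group, bonded through its carbonyl carbon. The alkyne `[CH:4]#[C:5]C(=O)OCC` has a triple bond between C5 and C4. C4 is the terminal carbon and bears one hydrogen, while C5 bears an ethyl ester group, also bonded through its carbonyl carbon.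

Which atoms are joined? C7-C5 forms, linking the acetyl-bearing carbon to the ester-bearing carbon. O3-C4 forms, linking the oxygen to the hydrogen-bearing carbon. Two bonds form, and neither partner loses an atom.

What becomes of the two triple bonds? C7-N1 drops to a double bond. C5-C4 also drops to a double bond. The formal charges on N1 and O3 are gone from the drawn product.

What do the reacting atoms make at the saddle point? There, C7, N1, O3, C4 and C5 form a ring of five atoms.

What is new in the product? The molecule `CCOC(=O)[c:5]1[cH:4][o:3][n:1][c:7]1C(C)=O` holds a five-membered ring closed by the two new bonds, with the acetyl group on C7, the ester group on C5 and the hydrogen on C4.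

The geometries come from B3LYP-D3(BJ)/def2-SVP; the barriers, electronic energies in the gas phase, count from the separated molecules. Between B3LYP/def2-SVP and B3LYP-D3(BJ)/def2-SVP this step's barrier moves by -6.7 kcal/mol: from 12.5 kcal/mol to 5.8 kcal/mol. The 107 steps of its class computed alike show -6.7 kcal/mol in the median for that change, eight of ten between -8.5 kcal/mol and -5.2 kcal/mol: this step lies inside that span. In eight of ten or more of these steps the class's median, added to the barrier at B3LYP/def2-SVP, gave the barrier at B3LYP-D3(BJ)/def2-SVP to within 1.8 kcal/mol: on a next step of the class computed alike allow for that much. Held against this step: the sum, 5.8 kcal/mol, lies 0.0 kcal/mol from the barrier at B3LYP-D3(BJ)/def2-SVP, 5.8 kcal/mol: inside the allowance.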